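`FC(F)(F)c1ccc([N:2]=[N+:6]=[N-:4])cc1.C[CH:3]=[CH2:8]`

In the azide, N2 carries an aromatic ring, and that ring has a trifluoromethyl group para to the carbon bearing N2; in the alkene, C3 carries a methyl group and one hydrogen, and C8 is a methylene end with two hydrogens: `FC(F)(F)c1ccc([N:2]=[N+:6]=[N-:4])cc1.C[CH:3]=[CH2:8]>>C[C@@H:3]1[N:2](c2ccc(C(F)(F)F)cc2)[N:6]=[N:4][CH2:8]1`.

The step drawn here, read from left to right, is a 1,3-dipolar cycloaddition of an azide to an alkene.

The azide is a chain of three nitrogens, N2, N6 and N4, with the aromatic ring at the N2 end and no substituent at the N4 end. As drawn, N2 is neutral and double-bonded to N6, N6 bears a formal plus charge, and N4 bears a formal minus charge. The alkene is propene, with a double bond between C3 and C8. The reacting carbon C3 is the one with the methyl group, and the reacting carbon C8 bears only hydrogens.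

Two bonds form in this step, N2-C3 and N4-C8. The aryl-bearing end of the azide bonds to the methyl-bearing carbon of the alkene, and the bare end of the azide bonds to the methylene carbon. C3-C8 drops to a single bond, and N2-N6 drops to a single bond. N4-N6 is drawn as a double bond in both the azide and the product. Nothing leaves: all the atoms of both molecules stand in the product.

What is new in the product is a ring through C3, N2, N6, N4 and C8, with no formal charges left on the nitrogens. N2 now bears the aromatic ring and three single bonds in all, and C3 has become a stereocentre bearing the methyl group, one hydrogen, N2 and C8, drawn as one mirror-image form.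

B3LYP-D3(BJ)/def2-SVP for energies, geometries and harmonic frequencies alike, ideal gases at 298.15 K and 1 atm each; in this class two molecules meet at the saddle point, and barriers count from the separated molecules.

The Gibbs free energy of activation is the electronic barrier plus the changes in zero-point energy and thermal enthalpy, plus the entropy term, which is minus the temperature times the change in entropy.

A correction of +13.7 kcal/mol leads from 12.2 kcal/mol in electronic energy to 25.9 kcal/mol in free energy.

Two molecules become one unit at the saddle point, so free motion turns into vibration: the entropy term alone comes to +13.0 kcal/mol.

Over 470 counted reactions of the class: a median of +13.9 kcal/mol, +12.9 kcal/mol to +15.1 kcal/mol for four in five; here it lies inside that range.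

For a further reaction of the class: its electronic barrier plus 13.9 kcal/mol, margin 1.2 kcal/mol: enough in at least four of five counted reactions.

12.2 kcal/mol plus 13.9 kcal/mol makes 26.1 kcal/mol; computed: 25.9 kcal/mol; the gap, 0.2 kcal/mol, lies inside the margin.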